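Two bonds have to be made and one broken in `COC(=O)CC[C:1]#[CH:2].C1CO[BH:3]O1>>COC(=O)CC/[CH:1]=[CH:2]/[B:3]1OCCO1`: C2-B3 and C1-H3 form, and B3-H3 breaks. C2 is the end carbon of the triple bond and carries its own hydrogen, while C1 carries the chain that ends in the ester group. C2-C1 is drawn triple on the left and double on the right. The ring of the borane has five atoms, two of them oxygen, and it is drawn unchanged on both sides.

The step drawn here, read from left to right, is a hydroboration of an alkyne by a free monomeric borane, boron and hydrogen adding to one side over four centres.

H3 moves from B3 to C1, and B3 takes up C2. How high is the saddle point of this step, and what is its height counted from when two molecules start apart?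

For the energies that follow, the setting, unless another is named: electronic energy, ωB97M-V/def2-TZVP//B3LYP-D3(BJ)/def2-SVP, the gas phase, with a barrier measured from the separated molecules. The calculation finds a 33.3 kcal/mol barrier above the separated molecules, in electronic energy at ωB97M-V/def2-TZVP//B3LYP-D3(BJ)/def2-SVP in the gas phase.

The two partners also meet in a complex, and that minimum offers a second place to start the count. What height does the same saddle point have from there? The step faces a 38.7 kcal/mol barrier above the complex of the two partners, in electronic energy at ωB97M-V/def2-TZVP//B3LYP-D3(BJ)/def2-SVP in the gas phase.

How far apart do the two starting points lie at the level that produced the structures? Counted from the complex of the two partners the barrier in electronic energy at B3LYP-D3(BJ)/def2-SVP in the gas phase is 8.3 kcal/mol higher than counted from the separated molecules. One caution: in a basis of this size each partner borrows the other's basis functions once the two are close, which lowers the complex and the transition state by a few kcal/mol against the separated molecules (basis-set superposition).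

What becomes of the height when the structures stay as they are and the energy is evaluated by other methods? Keeping the structures of the saddle point and of the minima on both sides as B3LYP-D3(BJ)/def2-SVP gave them, the barrier in electronic energy above the separated molecules in the gas phase is 30.0 kcal/mol at B3LYP-D3(BJ)/def2-SVP, 34.0 kcal/mol at M06-2X/6-311+G(d,p), 34.8 kcal/mol at M06-2X/def2-TZVP, 24.2 kcal/mol at PBE0-D3(BJ)/def2-SVP and 33.3 kcal/mol at ωB97M-V/def2-TZVP.

Each of these can also be read as a shift against one reference. With B3LYP-D3(BJ)/def2-SVP as the reference, M06-2X/6-311+G(d,p)//B3LYP-D3(BJ)/def2-SVP gives a barrier, counted from the separated molecules, that is 4.0 kcal/mol higher, in electronic energy in the gas phase. In the same terms, with B3LYP-D3(BJ)/def2-SVP as the reference, M06-2X/def2-TZVP//B3LYP-D3(BJ)/def2-SVP gives a barrier, counted from the separated molecules, that is 4.8 kcal/mol higher, in electronic energy in the gas phase. The third shift completes the set: with B3LYP-D3(BJ)/def2-SVP as the reference, PBE0-D3(BJ)/def2-SVP//B3LYP-D3(BJ)/def2-SVP gives a barrier, counted from the separated molecules, that is 5.8 kcal/mol lower, in electronic energy in the gas phase.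

Where does the step lead once the saddle point is passed and C2-B3 and C1-H3 stand in the product?

The path shows a -44.9 kcal/mol reaction energy between the minima at the two ends of the path, in electronic energy at B3LYP-D3(BJ)/def2-SVP in the gas phase.

The step has a -43.8 kcal/mol reaction energy between the minima at the two ends of the path, in electronic energy at ωB97M-V/def2-TZVP//B3LYP-D3(BJ)/def2-SVP in the gas phase.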